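Two bonds have to be made in `Clc1ccc([N:3]=[N+:9]=[N-:2])cc1.CO/[CH:6]=[CH:8]/C=O>>CO[C@H:6]1[N:3](c2ccc(Cl)cc2)[N:9]=[N:2][C@@H:8]1C=O`: N3-C6 and N2-C8. Nothing is drawn as breaking outright, but C6-C8 drops to a single bond, and so does N3-N9. As drawn, from left to right, this step is a 1,3-dipolar cycloaddition of an azide to an alkene. N3 carries the chlorophenyl ring, C6 the methoxy group and C8 the aldehyde group. In the product, N3, N9, N2, C8 and C6 make up one ring of five atoms.

As someone who wants to make that ring, I ask a plain question: how high is the climb to the saddle point? From which point is it counted? What happens to the figure when the method changes and the structures stay put? And what happens when solvent is added?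

To put a figure on it, here the level is ωB97M-V/def2-TZVP//B3LYP-D3(BJ)/def2-SVP in the gas phase, energies are told in electronic energy and a barrier is measured from the separated molecules, save where something else is named. The calculation gives a barrier of 20.1 kcal/mol at ωB97M-V/def2-TZVP//B3LYP-D3(BJ)/def2-SVP in the gas phase, in electronic energy, above the separated molecules.

The two molecules also have a resting point on the path, the complex they form on meeting, and the count can start there. That zero brings a barrier of 25.5 kcal/mol at ωB97M-V/def2-TZVP//B3LYP-D3(BJ)/def2-SVP in the gas phase, in electronic energy, above the complex of the two partners. Between the two zeros, counted from the complex of the two partners the barrier in electronic energy at B3LYP-D3(BJ)/def2-SVP in the gas phase is 8.1 kcal/mol higher than counted from the separated molecules. Keep basis-set superposition in mind: with a double-zeta basis, partners that sit close use each other's basis functions, so the complex and the saddle point both come out a few kcal/mol too low relative to the separated molecules.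

Now keep the structures and change the method. The barrier in electronic energy above the separated molecules in the gas phase, always with the saddle point and the minima on both sides as optimised at B3LYP-D3(BJ)/def2-SVP, comes to 13.4 kcal/mol at B3LYP-D3(BJ)/def2-SVP, 18.8 kcal/mol at B3LYP-D3(BJ)/def2-TZVP, 23.1 kcal/mol at M06-2X/def2-TZVP, 19.5 kcal/mol at ωB97X-D/6-311+G(d,p) and 20.1 kcal/mol at ωB97M-V/def2-TZVP. Line by line, set against B3LYP-D3(BJ)/def2-SVP, B3LYP-D3(BJ)/def2-TZVP//B3LYP-D3(BJ)/def2-SVP raises the barrier, counted from the separated molecules, by 5.4 kcal/mol; both barriers are in electronic energy in the gas phase. Likewise, set against B3LYP-D3(BJ)/def2-SVP, M06-2X/def2-TZVP//B3LYP-D3(BJ)/def2-SVP raises the barrier, counted from the separated molecules, by 9.7 kcal/mol; both barriers are in electronic energy in the gas phase. And set against B3LYP-D3(BJ)/def2-SVP, ωB97X-D/6-311+G(d,p)//B3LYP-D3(BJ)/def2-SVP raises the barrier, counted from the separated molecules, by 6.1 kcal/mol; both barriers are in electronic energy in the gas phase.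

Last comes the solvent. Going from the gas phase to a conductor-like polarizable continuum model of acetonitrile at B3LYP-D3(BJ)/def2-SVP, in electronic energy, raises the barrier, counted from the separated molecules, by 2.3 kcal/mol. For the other solvent, going from the gas phase to a conductor-like polarizable continuum model of toluene at B3LYP-D3(BJ)/def2-SVP, in electronic energy, raises the barrier, counted from the separated molecules, by 1.3 kcal/mol. With the second solvent model, going from the gas phase to the SMD (solvation model based on density) continuum model of acetonitrile at B3LYP-D3(BJ)/def2-SVP, in electronic energy, moves the barrier, counted from the separated molecules, by 0.7 kcal/mol: the two values count as about the same. For the other solvent again, going from the gas phase to the SMD (solvation model based on density) continuum model of toluene at B3LYP-D3(BJ)/def2-SVP, in electronic energy, moves the barrier, counted from the separated molecules, by 0.2 kcal/mol: the two values count as about the same.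

Where does the step lead, once the ring is closed? The step has a reaction energy of -12.1 kcal/mol at B3LYP-D3(BJ)/def2-SVP in the gas phase, in electronic energy, between the minima at the two ends of the path. The path shows a reaction energy of -19.0 kcal/mol at ωB97M-V/def2-TZVP//B3LYP-D3(BJ)/def2-SVP in the gas phase, in electronic energy, between the minima at the two ends of the path.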